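`N/[C:9](O)=[C:1](\N)[CH:7]=[CH2:2]`

I start with the bonds. C9-C2 forms. That is the only new bond, and nothing breaks outright. C9-C1 drops to a single bond. C1-C7 rises to a double bond. C7-C2 drops to a single bond.

Now the starting structure, `N/[C:9](O)=[C:1](\N)[CH:7]=[CH2:2]`. C9 carries an amino group and a hydroxyl group. C1 carries the other amino group. C7 and C2 make up the vinyl end. I read the chain as C9, C1, C7, C2, four carbons in a row with two double bonds. Joining the two ends closes the chain, and I arrive at `N[C@@:9]1(O)[CH2:2][CH:7]=[C:1]1N`. C9 now has four single bonds and is a stereocentre. C2 is a methylene group in the product. At the saddle point the reacting atoms form a ring of four atoms.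

Next I need an energy, and an energy needs a convention. I fix it now: barriers are counted from the minimum at the reactant end of the path; unless something else is named they are given in electronic energy, in the gas phase, at B3LYP-D3(BJ)/def2-SVP. The saddle point and the minima on both sides were optimised at B3LYP-D3(BJ)/def2-SVP. Every other level is a single point on those structures.

What is open? How much does the barrier move when the level changes? In which direction does it go? And what does the dispersion term do by itself?

I take the dispersion term before anything else. According to the calculation, at B3LYP-D3(BJ)/def2-SVP, in electronic energy, the D3(BJ) dispersion term moves the barrier, counted from the minimum at the reactant end of the path, by 0.4 kcal/mol, which counts as about the same.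

Then I change both the method and the basis set. For this saddle point, going from B3LYP-D3(BJ)/def2-SVP to M06-2X/def2-TZVP//B3LYP-D3(BJ)/def2-SVP, in electronic energy in the gas phase, raises the barrier, counted from the minimum at the reactant end of the path, by 2.0 kcal/mol.

One level remains. Here going from B3LYP-D3(BJ)/def2-SVP to ωB97M-V/def2-TZVP//B3LYP-D3(BJ)/def2-SVP, in electronic energy in the gas phase, moves the barrier, counted from the minimum at the reactant end of the path, by 0.7 kcal/mol, which counts as about the same.

Now the barriers themselves, in the same order of levels. According to the calculation, keeping the structures of the saddle point and of the minima on both sides as B3LYP-D3(BJ)/def2-SVP gave them, the barrier in electronic energy above the minimum at the reactant end of the path in the gas phase is 40.5 kcal/mol at B3LYP-D3(BJ)/def2-SVP, 40.8 kcal/mol at B3LYP/def2-SVP, 42.5 kcal/mol at M06-2X/def2-TZVP and 41.1 kcal/mol at ωB97M-V/def2-TZVP.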